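Which bonds have to be made and which broken, atom by atom, in `O=[C:5]=[CH:2]F.CCOC[CH:9]=[O:7]>>CCOC[C@@H:9]1[C@H:2](F)[C:5](=O)[O:7]1`?

As drawn, from left to right, this step is a [2+2] cycloaddition of a ketene with a carbonyl compound to a beta-lactone.

The new bonds are C2-C9 and C5-O7. Two double bonds of the starting molecules change as well: C2-C5 drops to a single bond, and C9-O7 drops to a single bond. No atom leaves its partner, and both molecules end up in one product. On the left stands fluoroketene, whose carbon C5 has double bonds to its oxygen and to C2, while C2 carries one fluorine and one hydrogen. Beside it stands ethoxyacetaldehyde, whose aldehyde carbon C9 has a double bond to O7 and carries one hydrogen and an ethoxymethyl group. On the right stands a single molecule with a four-membered ring. The ring runs through C2, C5, O7 and C9, and C5 is the carbonyl carbon of the lactone. In the product, C2 bears the fluorine and C9 bears the ethoxymethyl group, each beside one hydrogen, and both carbons are stereocentres with the configuration as drawn.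

Electronic energies in the gas phase are used throughout; only the level of the energy changes: the geometries are those of B3LYP-D3(BJ)/def2-SVP; by reaction energy is meant the difference between the separate, relaxed molecules of the two sides. The reaction energy of this step is -41.5 kcal/mol at B3LYP/def2-SVP, -46.0 kcal/mol at B3LYP-D3(BJ)/def2-SVP; that is a shift of -4.5 kcal/mol. For this class (383 counted steps), the shift has its median at -5.6 kcal/mol; -7.2 kcal/mol to -4.3 kcal/mol holds eight of ten; this step is among those counted and lies inside that span. With a further step of this class in hand, take 5.6 kcal/mol off the value at B3LYP/def2-SVP, and the result estimates its reaction energy at B3LYP-D3(BJ)/def2-SVP; the margin is 1.6 kcal/mol, that span's farthest reach from its median; the margin is on the shift between the two levels alone, not on how accurate either level is. Worked on this step, -41.5 kcal/mol less 5.6 kcal/mol makes -47.1 kcal/mol, against -46.0 kcal/mol at B3LYP-D3(BJ)/def2-SVP; the difference, 1.1 kcal/mol, is inside the margin.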